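`O=C(C(F)(F)F)[C:6]1=[CH:7][CH:2]=[CH:9][CH2:5][S:3](=O)(=O)[CH2:4]1`

Let us stand at the board and start with what the drawing gives us. The reactant holds a seven-membered ring. S3 sits in that ring and carries two doubly bonded oxygens. On either side of S3 stands a methylene carbon, C4 on one side and C5 on the other. C4 is joined to C6, and C6 bears a carbonyl group with a trifluoromethyl group on it. C5 is joined to C9, and C9 bears a hydrogen. So the two bonds to S3 differ as drawn: one runs to a methylene next to the substituted carbon, the other to a methylene next to an unsubstituted one.

Written out in full, the step is `O=C(C(F)(F)F)[C:6]1=[CH:7][CH:2]=[CH:9][CH2:5][S:3](=O)(=O)[CH2:4]1>>O=C(C(F)(F)F)[C:6](/[CH:7]=[CH:2]\[CH:9]=[CH2:5])=[CH2:4].O=[S:3]=O`. The step drawn here, read from left to right, is a cheletropic loss of sulfur dioxide from a 2,7-dihydrothiepine 1,1-dioxide to a hexa-1,3,5-triene whose middle double bond is cis along the chain.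

Two bonds break as drawn, C5-S3 and C4-S3, and S3 leaves with both of its oxygens as `O=S=O`. The six carbons C4, C6, C7, C2, C9 and C5 stay linked in that sequence, now as the open chain `[CH2:5]=[CH:9]/[CH:2]=[CH:7]\[C:6](=[CH2:4])C(=O)C(F)(F)F`. In the drawing, C7-C6 and C9-C2 each drop to a single bond, and C5-C9, C2-C7 and C6-C4 each rise to a double bond. The carbonyl group and the trifluoromethyl group are drawn alike on both sides.

We need two conventions for the walk along the path. What follows is electronic energy at B3LYP-D3(BJ)/def2-SVP in the gas phase wherever nothing else is named, with each barrier counted from the minimum at the reactant end of the path. Alongside that, the bond orders are of Wiberg's kind, in the IAO basis and the charges are IAO charges.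

We keep our eyes on S3 and its two neighbours, C5 and C4. At 24% of the stretch of the path in which the bonds change the electronic energy at B3LYP-D3(BJ)/def2-SVP in the gas phase is 15.0 kcal/mol above the minimum at the reactant end of the path, with C5-S3 at 2.08 Å (bond order 0.54), C4-S3 at 2.16 Å (0.51).

Where does the transition state lie? The transition state comes at 47% of the stretch of the path in which the bonds change.

How high is the pass there? The calculation finds a barrier in electronic energy above the minimum at the reactant end of the path at B3LYP-D3(BJ)/def2-SVP in the gas phase that comes to 22.1 kcal/mol. Beside it stands a barrier in electronic energy above the minimum at the reactant end of the path at ωB97M-V/def2-TZVP//B3LYP-D3(BJ)/def2-SVP in the gas phase that comes to 38.0 kcal/mol.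

How far have the bond changes come at that saddle point? Judged by how far the bond changes have come at the transition state, 65% on average (under 40% early, over 60% late), the transition state is late; the per cent of the stretch says where it lies on the way, which is another measure. The path runs in one stage.

Now the other side of the saddle point, with C5-S3 and C4-S3 again in view. At 74% of the stretch of the path in which the bonds change the electronic energy at B3LYP-D3(BJ)/def2-SVP in the gas phase is 19.4 kcal/mol above the minimum at the reactant end of the path, with C5-S3 at 2.63 Å (bond order 0.11), C4-S3 at 2.69 Å (0.09). At 74% of that stretch the path is not yet at its end: the energy there lies 5.4 kcal/mol above the minimum at the product end of the path. For the whole step the calculation gives a reaction energy in electronic energy between the minima at the two ends of the path at B3LYP-D3(BJ)/def2-SVP in the gas phase that comes to 14.0 kcal/mol. Oxidised sulfur needs a larger basis than def2-SVP. B3LYP-D3(BJ)/def2-SVP puts this step's reaction energy too low: on the same geometries ωB97M-V/def2-TZVP gives +22.4 kcal/mol.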